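Let us look at what sits on the reacting atoms in the drawing on our board: `COC(=O)[N:2]=[N+:6]=[N-:5].COC(=O)[CH:4]=[CH2:7]>>COC(=O)[N:2]1[N:6]=[N:5][CH2:7][C@H:4]1C(=O)OC`. Partner A is `COC(=O)[N:2]=[N+:6]=[N-:5]`, which bears N2, N5 and N6, and partner B is `[CH2:7]=[CH:4]C(=O)OC`, which bears C4 and C7. We see that N2 carries a carbonyl carbon with a methoxy group on it, and it stands at one end of the chain N2, N6, N5. N5 is the terminal nitrogen, with no substituent at all. In partner B, C4 bears the ester group and one hydrogen, while C7 is a plain methylene end.

The step drawn here, read from left to right, is a 1,3-dipolar cycloaddition of an azide to an alkene. Reading across the arrow, we find two bonds that form, N2-C4 and N5-C7. C4-C7 and N2-N6 each drop to a single bond. The drawn product is a five-membered ring.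

What could someone guess from these structures alone? The forecaster reasoned that two partners with ester groups would both be deactivated. The forecaster judged that this should give a barrier on the high side. It mistakenly reasoned that N5 should carry the largest donor coefficient, which in an azide lies on the substituted nitrogen, here N2, and it also reasoned that C7 should carry the largest acceptor coefficient of partner B. It expected N5-C7 to be the more developed bond at the transition state. It argued that the acyl group on N2 would lower the donor ability of N2, and that C4 could stabilise developing charge or radical character through the ester. The forecaster concluded that N2-C4 should lag and be the long bond.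

Now we go to the saddle point. The optimised structure there has N2-C4 at 2.17 Å and N5-C7 at 2.04 Å at the transition state. The forecast of 2.40 Å for N2-C4 was 0.23 Å too long. The forecast of 2.10 Å for N5-C7 was 0.06 Å too long, which counts as a hit. Compare the finished ring, with N2-C4 measuring 1.46 Å at the product end of the path and N5-C7 measuring 1.48 Å.

Next we turn to bond orders. The charges are IAO charges and the bond orders are of Wiberg's kind, in the IAO basis, at B3LYP-D3(BJ)/def2-SVP. In the calculation, N2-C4 stands at 32% of its change in bond order at the transition state, while N5-C7 stands at 42% of its change in bond order. The blind forecast that N5-C7 would be further along than N2-C4 at the transition state has the numbers leaning in its favour: they put N5-C7 ahead, though not by enough on every measure for a firm call. The two forming bonds have made 37% of their change in bond order on average at the transition state, and the transition state is early.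

How high is the climb to this point? What follows is electronic energy at ωB97M-V/def2-TZVP on geometries from B3LYP-D3(BJ)/def2-SVP in the gas phase, with each barrier counted from the complex of the two partners, wherever nothing else is named. The calculation arrives at a barrier that comes to 25.2 kcal/mol in electronic energy above the complex of the two partners at ωB97M-V/def2-TZVP//B3LYP-D3(BJ)/def2-SVP in the gas phase. The blind forecast of 22.0 kcal/mol for the barrier in electronic energy above the complex of the two partners at ωB97M-V/def2-TZVP//B3LYP-D3(BJ)/def2-SVP in the gas phase was 3.2 kcal/mol too low.

What does it cost to bend each partner into shape? Counting from the separated molecules, the 25.4 kcal/mol of electronic energy to distort partner A, the 7.4 kcal/mol of electronic energy to distort partner B and the electronic interaction energy of -20.2 kcal/mol between them add up to the barrier of 12.6 kcal/mol in electronic energy above the separated molecules at B3LYP-D3(BJ)/def2-SVP in the gas phase.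

And where does the step end? The path has a single stage. Its two ends are joined by a -23.9 kcal/mol reaction energy in electronic energy between the minima at the two ends of the path at ωB97M-V/def2-TZVP//B3LYP-D3(BJ)/def2-SVP in the gas phase.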